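What happens in `CS[C:2]#[CH:4].C[S:6][OH:9]>>CS[C:2](=[CH2:4])[S@@:6](C)=[O:9]`, and how high does its barrier stand?

The bonds to be made are C4-H9 and C2-S6, and the bond to be broken is O9-H9. As drawn, from left to right, this step is a syn addition of a sulfenic acid to an alkyne over five centres, giving the vinyl sulfoxide. Look at the two molecules. In the alkyne, C4 carries one hydrogen, and C2 carries the sulfur of a methylthio group. In the sulfenic acid, S6 carries a methyl group and O9, and O9 carries H9. H9 passes from O9 to C4, and S6 attaches to C2, in the same step. In the product C4-C2 is drawn double, where the alkyne has it triple. C2 now bears both sulfur atoms, C4 is a methylene end holding the former H9 beside its own hydrogen, and S6 is a stereocentre with O9 drawn doubly bound.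

Barriers from the separated molecules, in electronic energy, in the gas phase, on geometries optimised at B3LYP-D3(BJ)/def2-SVP. At M06-2X/def2-TZVP this step's barrier is 12.1 kcal/mol, at ωB97M-V/def2-TZVP 11.6 kcal/mol: a move by -0.5 kcal/mol. In its class, 338 steps computed alike, the same change comes to -0.6 kcal/mol in the median and to between -1.1 kcal/mol and -0.3 kcal/mol in eight of ten: this step lies inside that span. Add the class's median to a barrier at M06-2X/def2-TZVP: in eight of ten or more of these steps the sum lay within 0.5 kcal/mol of the barrier at ωB97M-V/def2-TZVP; on a next step of the class allow for as much. With nothing added this step's barriers at M06-2X/def2-TZVP and at ωB97M-V/def2-TZVP lie 0.5 kcal/mol apart; the median puts the sum at 11.5 kcal/mol, a distance of 0.1 kcal/mol: within the allowance. This step belongs to the 338 steps counted.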